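What can be read off the drawing before any number is asked for? In `CN[C:1](=O)[C:4](=[O:5])[CH2:7]O` the ketone carbon C4 carries its oxygen O5 and sits between two carbon neighbours. On one side stands C1, the carbonyl carbon of an amide whose nitrogen bears a methyl group. On the other side stands C7, a methylene carbon that bears a hydroxyl group. The products are `[O+:5]#[C-:4]` and `CN[C:1](=O)[CH2:7]O`. C4 leaves with O5, so C7-C4 breaks and C1-C4 breaks, and C7-C1 forms. The reacting atoms C1, C4 and C7 make a ring of three atoms at the transition state.

What would one expect from these structures alone? The forecaster reasoned that nothing in the molecule assists the shift. It thought that a primary carbon with a hydroxyl group should migrate reluctantly, and that the amide carbon should be a poor place to receive it. It reasoned that the gain from making carbon monoxide would come only once both bonds to C4 had largely gone, so the barrier should be very demanding. On sequence, the forecaster judged C7-C4 the weakest link and expected it to stretch ahead of the making of C7-C1. The forecaster concluded that the transition state should be late, since the new bond would form late. It also expected C1-C4 to release in a distinct second phase behind the saddle, giving two stages.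

A sceptic needs conventions before trusting any figure. For the energies, what follows is electronic energy at B3LYP-D3(BJ)/def2-SVP in the gas phase wherever nothing else is named, with each barrier counted from the minimum at the reactant end of the path. For the bonds, charges are IAO charges and bond orders are Wiberg bond orders in the IAO basis.

Where along the bond changes does the top of the path stand? In the calculation, the transition state lies at 47% of the stretch of the path in which the bonds change. What do the three sides of the ring look like there? The computed path shows that at 47% of the stretch of the path in which the bonds change the electronic energy at B3LYP-D3(BJ)/def2-SVP in the gas phase is 69.0 kcal/mol above the minimum at the reactant end of the path, with C7-C1 at 2.08 Å (bond order 0.34), C7-C4 at 2.34 Å (0.25), C1-C4 at 1.44 Å (1.09). On the position of the saddle point, the blind forecast that the transition state would be late does not hold: judged by how far the bond changes have come, the transition state is early.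

How high is that top? The climb comes out as a 69.0 kcal/mol barrier in electronic energy above the minimum at the reactant end of the path at B3LYP-D3(BJ)/def2-SVP in the gas phase. A second level on the same geometry yields a 71.6 kcal/mol barrier in electronic energy above the minimum at the reactant end of the path at ωB97M-V/def2-TZVP//B3LYP-D3(BJ)/def2-SVP in the gas phase. The blind forecast of 58.0 kcal/mol for the barrier in electronic energy above the minimum at the reactant end of the path at B3LYP-D3(BJ)/def2-SVP in the gas phase came out 11.0 kcal/mol too low.

Which of the bonds to C4 goes when? For the two breaking bonds, along the path C1-C4 lags behind C7-C4. The new bond can be set against C1-C4 as well: along the path C7-C1 changes before C1-C4. Turning to the migrating carbon and its two partners: the blind forecast that C7-C4 would change before C7-C1 along the path has the numbers leaning in its favour: the bond orders at the transition state put C7-C4 ahead, though the lead is not wide enough on every measure for a firm call.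

What remains to look at near the product end? The bond to watch is C1-C4, beside the distance from C7 to the departing C4. There, at 98% of the stretch of the path in which the bonds change the electronic energy at B3LYP-D3(BJ)/def2-SVP in the gas phase is 26.2 kcal/mol above the minimum at the reactant end of the path, with C7-C1 at 1.56 Å (bond order 0.92), C7-C4 at 2.72 Å (0.02), C1-C4 at 2.20 Å (0.12).

Does the descent divide into separate phases? As to the shape of the path, the blind forecast that the path would run in two stages does not hold: along the path the bonds change in one stage.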